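We begin with what sits on the reacting atoms of `OC(=O)/[CH:2]=[CH:3]/c1ccc(OCc2ccccc2)cc1.[CH:8]1=[CH:7][CH:5]=[CH:9]C1.C(Nc1cc(C(F)(F)F)cc(c1)C(F)(F)F)(=S)Nc1cc(C(F)(F)F)cc(c1)C(F)(F)F>>c1cc(ccc1OCc1ccccc1)[C@@H:3]1[C@@H:2](C(=O)O)[C@@H:8]2C[C@H:9]1[CH:5]=[CH:7]2.C(F)(F)(F)c1cc(cc(NC(Nc2cc(cc(c2)C(F)(F)F)C(F)(F)F)=S)c1)C(F)(F)F`. C2 carries the carboxylic acid group. C3 carries the aryl ring with its para benzyloxy group, and a double bond joins C2 and C3. The cyclopentadiene is a five-membered ring. C9 and C8 are the outer carbons of its diene, and a methylene carbon links them. The diaryl thiourea stands unchanged on both sides, and each of its aryl rings carries two trifluoromethyl groups.

Two bonds form, C3-C9 and C2-C8. C2-C3, C9-C5 and C7-C8 drop to single bonds, and C5-C7 becomes a double bond. This is a Diels-Alder reaction of an unsaturated carbonyl compound with a thiourea beside it.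

What can be reasoned from the structures? The forecaster was shown the structures, the bonds that change, the method and the questions, but no number. The forecaster reasoned that the diaryl thiourea would act through its two acidic nitrogen-hydrogen groups and grip the carbonyl oxygen of the acid. It reasoned that this grip would withdraw electron density from the alkene. The forecaster argued that the aryl group would exact a penalty, since its conjugation with the alkene would be partly sacrificed. It thought that the benzyloxy group would further weaken the electrophilicity of the alkene. The forecaster judged that the activation would offset only some of this penalty.

For the two forming bonds, the forecaster reasoned that the acid group would make C3 the electrophilic end of the alkene. It expected C3-C9 to be the shorter forming bond. It thought that the aryl group on C3 would temper this unevenness. The source of energies and coordinates is a neural network potential named OrbMol v2. The potential was fitted to ωB97M-V with def2-TZVPD. A small network taught on like steps at the potential's target DFT level corrected both geometries and energies.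

Now we turn to the transition state. The saddle point shows a C3-C9 separation of 2.10 Å and C2-C8 at 2.29 Å. Against these we can set C3-C9 at 1.57 Å at the path's end and C2-C8 at 1.56 Å at the product end. The blind guess of 2.15 Å for C3-C9 at the transition state turned out 0.05 Å too long. The guess of 2.30 Å for C2-C8 turned out 0.01 Å too long.

How far has each bond changed? The Wiberg bond orders stem from GFN2-xTB. For the two new bonds we find a C3-C9 bond order of 0.37 at the saddle and a C2-C8 bond order of 0.25. The former alkene bond shows a C2-C3 bond order of 1.39. Around the diene we have a C9-C5 bond order of 1.43, a C5-C7 bond order of 1.40 and a C7-C8 bond order of 1.48.

That brings us to the energies. Numbers mean gas-phase electronic energy, measured from the minimum at the start of the path; in that minimum the molecules lie together as a single complex. The climb comes out as a barrier of 18.0 kcal/mol. The blind forecast of 18.0 kcal/mol for the barrier turned out right to the printed digit. And where does the step come out? The computation finds an energy of reaction of -22.7 kcal/mol between the minima at either end, with the products still together as one complex. The start is one located arrangement of the partners, in one conformer, which need not be the lowest. The drawing leaves out a hydrogen bond from a hydrogen on nitrogen of the diaryl thiourea to a carbonyl oxygen, present at all three points. The carbonyl group on the alkene lies under the diene (endo), and the other approach is not told here.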